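`[CH2:9]([C@@:1]1([OH:6])[C@H:10]([OH:11])[CH2:8][NH:4][CH2:3][CH2:2]1)Nc1cc(n2c(n1)c(cn2)C(C)C)NCc1ccccc1`

Start with what flanks the moving part: C1 carries a hydroxyl and the methylene arm C9, C10 carries a second hydroxyl, and N4 carries a single hydrogen. The arm runs through an amine nitrogen to a fused aromatic core, which bears an isopropyl group and a benzylamine.

`[CH2:9]([C@@:1]1([OH:6])[C@H:10]([OH:11])[CH2:8][NH:4][CH2:3][CH2:2]1)Nc1cc(n2c(n1)c(cn2)C(C)C)NCc1ccccc1`

The moving part is the ring C2-C3-N4-C8-C10-C1, closed by the bond from C1 back to C2. The motion is a piperidine ring leaving its chair. The arm and both hydroxyls ride along on it. In the chair, H4 on N4 is equatorial, O11 on C10 is axial, C9 on C1 is axial and O6 on C1 is equatorial. The path starts from this chair, which need not be the lower one. The geometries and energies are those of a neural network potential named OrbMol v2.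

The forecaster began with the parent ring, where a single nitrogen, shorter carbon–nitrogen bonds and the lack of an axial hydrogen on N4 made torsion look slightly easier than in a plain carbon ring. C1 was quaternary, and the axial C9 arm sat over the axial hydrogens on C3 and C8, a strain that leaving the chair was taken to relieve, pulling the end energy down. O11, axial and anti to C9, and O6, equatorial and gauche to O11, were read as a hydrogen-bonded pair in the start structure. Leaving the chair was thought to push the O6-C1-C10-O11 torsion toward eclipsing or a wider angle, weakening that contact, while twisting about the crowded C1-C10 bond added a little, and together these kept the barrier from falling much. In the twist-boat, a hydroxyl was given a chance to reach toward the lone pair on N4 and the diol contact to partly reform, further stabilising the end in the gas phase. The side-chain amine and the aromatic core were left as mostly passive onlookers. The forecaster committed to a barrier slightly below the parent value and a twist-boat a moderate step above the start.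

Now the calculation, point by point. Gas-phase electronic energy is meant, measured from the first minimum, if nothing else is said. The path out of the chair meets a 13.8 kcal/mol barrier in electronic energy and a free energy barrier of 12.5 kcal/mol at 298 K (Grimme's treatment of low modes). The path was traced from a single starting conformer. The guess for the barrier in electronic energy, 9.5 kcal/mol, ended up 4.3 kcal/mol too low.

The two minima are a chair and a twist-boat. The step ends 11.1 kcal/mol above its start in electronic energy. The free energy of the step at 298 K comes to 9.9 kcal/mol. The guess for the end minus the start in electronic energy, 4.0 kcal/mol, turned out 7.1 kcal/mol too low. The twist-boat sits behind a return barrier of 2.7 kcal/mol in electronic energy.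

Now follow H11, which sits on O11, and the ring nitrogen. H11···N4 passes from 2.2 Å in the chair to 3.2 Å at the top and to 3.7 Å in the twist-boat. The angle sum at N4 goes from about 330° in the chair to 347° at the top and to about 340° in the twist-boat. The potential imitates ωB97M-V/def2-TZVPD. The ring's puckering amplitude moves from 0.59 Å through 0.54 Å at the top to 0.70 Å. This is the first leg of a ring inversion; the way on to the other chair was not computed.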